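Begin with the drawn structures: `c1cccc2NC(=O)CN(C([CH:8]=[CH2:5])=O)c12.C1[CH:7]=[CH:9][CH:2]=[CH:6]1.c1(NC(=S)Nc2cc(C(F)(F)F)cc(C(F)(F)F)c2)cc(cc(c1)C(F)(F)F)C(F)(F)F>>C1(=O)Nc2c(cccc2)N(C1)C(=O)[C@H:8]1[CH2:5][C@@H:6]2C[C@H:7]1[CH:9]=[CH:2]2.FC(c1cc(cc(NC(=S)Nc2cc(C(F)(F)F)cc(C(F)(F)F)c2)c1)C(F)(F)F)(F)F`. What stands on the left? The substrate carries an acryloyl group on a ring nitrogen; C8 is the alkene carbon joined to the carbonyl, and C5 is the terminal alkene carbon. The cyclopentadiene brings C6 and C7 as the ends of its diene, with C2 and C9 between them. The diaryl thiourea appears on both sides, unchanged. What is different on the right? C5-C6 forms and C8-C7 forms. C5-C8, C6-C2 and C9-C7 each drop to a single bond, and C2-C9 rises to a double bond.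

In kind, the step is a Diels-Alder reaction of an unsaturated carbonyl compound with a thiourea beside it.

Now put yourself in the forecaster's place. The forecaster had the structures, the changing bonds, the method and what was asked, but no number. What should the thiourea do? The forecaster reasoned that its two nitrogen-hydrogen groups would be acidic and would bind the acryloyl carbonyl oxygen. And the alkene? The forecaster argued that the amide carbonyl would polarise it and leave C5 as the electrophilic position. The forecaster expected the bound thiourea to increase that polarisation. C5-C6 should therefore be the tighter of the two new bonds at the saddle point, and C8-C7 should be much longer. How high a barrier would you then write down? The forecaster thought that an amide would be a weak activator, but it reasoned that the aryl ring should share the nitrogen lone pair. The thiourea should lower the barrier, since the carbonyl oxygen should gain negative charge at the transition state.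

Turn now to the calculation. Barriers count from the path's first minimum, as gas-phase electronic energy; at the start of the path the molecules lie together as a single complex. A neural network potential named OrbMol v2 gave both geometries and energies. The potential was fitted to ωB97M-V/def2-TZVPD. Energies and geometries both include a correction from a small network trained on related steps at the potential's target DFT level.

How high is the step? The computation shows a barrier of 14.6 kcal/mol. The blind forecast of 15.0 kcal/mol for the barrier lies 0.4 kcal/mol over the calculated value. Beside it stands a reaction energy of -25.6 kcal/mol between the minima at either end, with the products still together as one complex. A single arrangement and conformer of the partners was followed, and a lower one may exist.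

Next, the bonds. GFN2-xTB yielded the bond orders, of Wiberg's kind. The saddle point has a C5-C6 bond order of 0.44 at the transition state and a C8-C7 bond order of 0.23. Beside them stand a C5-C8 bond order of 1.45, a C6-C2 bond order of 1.40 and a C9-C7 bond order of 1.52. The central bond of the diene shows a C2-C9 bond order of 1.39.

What about the distances themselves? In the product you find C5-C6 of length 1.56 Å in the path's last minimum, and the saddle point has C5-C6 at 2.03 Å in the transition state. The guess of 2.08 Å for C5-C6 is 0.05 Å longer than the calculated value. And the other new bond? In the product you find C8-C7 measuring 1.58 Å at the end of the path, and the saddle point has C8-C7 at 2.41 Å at the transition state. The guess of 2.55 Å for C8-C7 is 0.14 Å longer than the calculated value. The drawing leaves out a hydrogen bond from a hydrogen on nitrogen of the diaryl thiourea to a carbonyl oxygen (five bonds from C8), present at all three points. That oxygen belongs to the ring lactam, so the guess that both nitrogen-hydrogen groups would bind the acryloyl oxygen did not hold in this arrangement. The carbonyl group on the alkene lies under the diene (endo), and the other approach is not told here.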